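The bonds to be made and broken are read from the labels of the reaction as drawn, `C[C:4](C)=[S+:5][O-:9].FC(F)[C:2]#[CH:8]>>C[C:4]1(C)[S:5][O:9][CH:8]=[C:2]1C(F)F`. As drawn, from left to right, this step is a 1,3-dipolar cycloaddition of a sulfine (a thiocarbonyl oxide) to an alkyne. Two bonds form, C4-C2 and O9-C8, and neither partner loses a bond outright. C4-S5 drops to a single bond, and the triple bond C2-C8 drops to a double bond. S5-O9 is drawn as a single bond on each side of the arrow. The sulfine `C[C:4](C)=[S+:5][O-:9]` is a three-atom chain, C4, S5, O9, with its ends at carbon and oxygen. C4 carries two methyl groups and is doubly bonded to S5; S5 carries the formal positive charge and O9, bonded to S5 alone, the formal negative charge. The alkyne `[CH:8]#[C:2]C(F)F` supplies the two-atom partner. It is terminal: C8 carries one hydrogen, and C2 carries the difluoromethyl group, whose carbon holds two fluorine atoms and one hydrogen. The two ends of the alkyne differ, and the drawn reaction fixes the orientation: the carbon end of the sulfine, C4, meets the substituted alkyne carbon C2, and the oxygen end, O9, meets the terminal carbon C8. The methyl groups and the fluorine atoms stay out of the bond changes. The product `C[C:4]1(C)[S:5][O:9][CH:8]=[C:2]1C(F)F` is a neutral five-membered ring of C4, S5, O9, C8 and C2, with sulfur and oxygen adjacent. C4 now bears two methyl groups, S5 and C2, and the one double bond of the ring joins C2, with its difluoromethyl group, to C8, with its hydrogen and O9. The geometries come from B3LYP-D3(BJ)/def2-SVP; the barriers, electronic energies in the gas phase, count from the separated molecules. The barrier of this step: 9.8 kcal/mol at B3LYP-D3(BJ)/def2-SVP; 19.4 kcal/mol at B3LYP-D3(BJ)/def2-TZVP; the move, +9.6 kcal/mol. Its class, 511 steps computed alike, has a median of +8.2 kcal/mol for that change, with eight of ten from +6.9 kcal/mol to +9.8 kcal/mol: this step lies inside that span. A next step of this class computed alike: its barrier at B3LYP-D3(BJ)/def2-SVP plus the class's median, give or take 1.6 kcal/mol, is what to expect at B3LYP-D3(BJ)/def2-TZVP: it held in eight of ten or more of these steps. For this step the sum is 18.0 kcal/mol and the barrier at B3LYP-D3(BJ)/def2-TZVP 19.4 kcal/mol: 1.4 kcal/mol apart, within the allowance.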